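What could the forecaster see, and what not? It had the two drawn structures, the list of bonds that change, the level of theory and the medium. It had no number of the calculation.

What do the structures show? The reactant is `[H]/N=[C:7]1\[NH:4][CH:3]1/C(C)=N/[H]`, a ring of three atoms made of C3, N4 and C7. C7 carries an imine group outside the ring, and C3 carries H3 and an imidoyl side chain with a methyl group. The product is `[H]/N=[CH:7]/[C:3](C(C)=N)=[N:4]\[H]`, an open chain. Between the two pictures C7-N4 breaks, C3-H3 breaks and C7-H3 forms. C3-N4 rises to a double bond. The reacting atoms H3, C3, N4 and C7 form a ring of four atoms at the transition state.

How high a barrier did the forecaster expect? The forecaster reasoned that a shift of a hydrogen between two neighbouring carbons in a neutral closed-shell molecule should be costly. It reasoned that the hydrogen would have to bridge the carbon-carbon bond and, mistakenly, that both carbons would change hybridisation; only C3 does, as C7 is an imine carbon in both the reactant and the product. The forecaster thought that the coupled ring opening should bring this cost down. In the forecaster's view the stretching of C7-N4 would polarise C7 and C3 in opposite senses, and it reasoned that this polarity would help the hydrogen to shift.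

What lengths did it expect? The forecaster reasoned that the three-membered ring would have to unfold before C3 could flatten, so it expected C7-N4 to be opened to a marked degree at the transition state. It expected C3-H3 to be stretched only moderately.

Where did it expect the transition state to lie? The forecaster weighed a product expected to be much more stable against the reorganisation that the hydrogen would need. It guessed a central transition state.

What does the saddle point look like? The calculation gives lengths of 1.26 Å for C3-H3 and 2.49 Å for C7-N4 and 1.62 Å for C7-H3 at the transition state.

How are the bonds counted? In what comes next, by bond order is meant the Wiberg bond order in the IAO basis, by charge the IAO charge, at B3LYP-D3(BJ)/def2-SVP on the data set's geometries. The calculation gives C3-H3 with a bond order of 0.54 at the transition state, C7-N4 with a bond order of 0.28 and C7-H3 with a bond order of 0.26. The ring bond that stays appears as C3-N4 with a bond order of 1.40.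

How far has each bond changed? On the two breaking bonds: C3-H3 has made 41% of its change in bond order, and C7-N4 has made 77% of its change in bond order. On the forming bond: C7-H3 has made 28% of its change in bond order. Over all of them, the three forming and breaking bonds have made 49% of their change in bond order on average.

Where does the charge sit? The calculation gives -0.65 e on N4 and 0.25 e on C7. The other two reacting atoms carry 0.04 e on C3 and 0.13 e on H3.

How are the energies counted? From here on, energies are given in electronic energy at B3LYP-D3/TZVP in the gas phase, unless something else is named, and a barrier is counted from the reactant as the data set optimised it on its own. Bond orders and charges are ours, at B3LYP-D3(BJ)/def2-SVP on the geometries of the RGD1 data set; the energies are that set's own, at B3LYP-D3/TZVP; the set assigned the saddle point to this reaction with a trained classifier, and it reports no path followed from it at a DFT level. The data set lists this step in the opposite direction: the side told here as the reactant is the one that it lists as the product, and the barrier told here is counted from the data set's own energies of the saddle point and of that side.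

How high is the barrier? The calculation gives a 60.5 kcal/mol barrier in electronic energy at B3LYP-D3/TZVP in the gas phase (above the reactant as the data set optimised it on its own).

What separates the two sides? The calculation gives a reaction energy in electronic energy at B3LYP-D3/TZVP in the gas phase (between the molecules of the two sides, each as the data set optimised it on its own) that comes to -15.8 kcal/mol. The way back meets a reverse barrier of 76.3 kcal/mol in electronic energy at B3LYP-D3/TZVP in the gas phase (above the product as the data set optimised it on its own).

What became of the forecast? On the barrier: the blind forecast of 36.0 kcal/mol for the barrier in electronic energy at B3LYP-D3/TZVP in the gas phase (above the reactant as the data set optimised it on its own) lies 24.5 kcal/mol under the calculated value.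

On the bond from C3 to the hydrogen: the blind forecast of 1.32 Å for C3-H3 at the transition state is 0.06 Å longer than the calculated value and counts as a hit.

On the ring bond: the forecast of 2.05 Å for C7-N4 is 0.44 Å shorter than the calculated value.

On the position of the saddle point: the blind forecast that the transition state would be central holds: the saddle point is central.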